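`C/[N+:1]([O-:4])=[CH:8]/C1CC1.C1[CH:7]=[CH:6]1>>C[N:1]1[O:4][C@@H:6]2C[C@@H:7]2[C@H:8]1C1CC1`

`C=C/[CH:8]=[N+:1](/C)[O-:4].C1[CH:7]=[CH:6]1>>C=C[C@@H:8]1[N:1](C)[O:4][C@H:6]2C[C@@H:7]12`

Each of the two reactions drawn here, read from left to right, is a 1,3-dipolar cycloaddition of a nitrone to an alkene.

The single change between the two structures is the group on C8: the cyclopropyl member bears a cyclopropyl ring there, the vinyl member a vinyl group. C8 is a reacting atom, so the changed group sits directly on an atom that gains a bond. In both members the dipole is a nitrone: C8 is double-bonded to N1 and bears one hydrogen, N1 carries a methyl group and a formal positive charge, and O4, bonded to N1, carries a formal negative charge. The alkene, common to both members, is cyclopropene, whose C7-C6 double bond lies in a three-membered ring closed by a methylene group. Two bonds form, C8-C7 and O4-C6, and no bond breaks as drawn; C8-N1 drops to a single bond, and C7-C6 drops to a single bond. The formal charges on N1 and O4 are gone in the products. Each product is a bicycle: a five-membered isoxazolidine ring of N1, O4, C6, C7 and C8 shares C7-C6 with a three-membered ring that holds the methylene group. The methyl group remains on N1, and C8 carries the intact cyclopropyl ring in the cyclopropyl member's product and the intact vinyl group in the vinyl member's.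

Each structure is the one optimised at B3LYP-D3(BJ)/def2-SVP, whatever the level of its energy; either member's barrier starts from the separated molecules; every barrier below is an electronic energy in the gas phase; two barriers that lie 1.0 kcal/mol or less apart count as too close to call.

The barriers at B3LYP-D3(BJ)/def2-SVP are 3.7 kcal/mol for the cyclopropyl member and 5.5 kcal/mol for the vinyl member: the cyclopropyl member has the lower barrier, by 1.8 kcal/mol.

The cyclopropyl member's barrier stands at 8.3 kcal/mol and the vinyl member's at 9.3 kcal/mol at ωB97M-V/def2-TZVP; the gap, 1.0 kcal/mol, is too close to call.

The barriers move by +4.6 kcal/mol for the cyclopropyl member and by +3.8 kcal/mol for the vinyl member between B3LYP-D3(BJ)/def2-SVP and ωB97M-V/def2-TZVP; with its sign, as the vinyl member's barrier less the cyclopropyl member's, the gap reads +1.8 kcal/mol and then +1.0 kcal/mol: a move of 0.8 kcal/mol.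

Over 340 counted pairs, made of 432 reactions of this class, 5.3 kcal/mol is the median size of a barrier's move and 0.6 kcal/mol that of a gap's; eight of ten gaps move by 1.0 kcal/mol or less; where the gap is called at B3LYP-D3(BJ)/def2-SVP, in 249 pairs, the order holds at ωB97M-V/def2-TZVP in 214, turns in 1 and is too close to call in 34; the class's count takes in this pair too.

When a further pair of the class is taken up, the gap at ωB97M-V/def2-TZVP is estimated as the gap at B3LYP-D3(BJ)/def2-SVP, plus or minus 1.0 kcal/mol in eight cases of ten; a barrier by itself moves by 5.3 kcal/mol in the median, at least twice as far as a gap (0.6 kcal/mol); these numbers leave aside how near either level comes to the truth.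

This pair's own move of the gap, 0.8 kcal/mol, lies within the 1.0 kcal/mol that covers eight cases of ten; the cyclopropyl member has the lower barrier at B3LYP-D3(BJ)/def2-SVP; at ωB97M-V/def2-TZVP the two are too close to call.

How often such an estimate holds was counted on some computed cases of the class; for further cases it may hold less often.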